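Which bonds have to be made and broken in `CO[C:6]1=[C:2](C2OCCO2)[CH2:9][S:4](=O)(=O)[CH2:8]1>>CO[C:6]([C:2](C1OCCO1)=[CH2:9])=[CH2:8].O=[S:4]=O`?

C9-S4 and C8-S4 are the two bonds that break, and both belong to the sulfur atom S4. The step drawn here, read from left to right, is a cheletropic loss of sulfur dioxide from a 3-sulfolene to a diene. The reactant is built on a five-membered ring of S4, C9, C2, C6 and C8. S4 carries two oxygen atoms, each by a double bond, and its two carbon partners, C9 and C8, are methylene carbons. The ring's one double bond lies between C2 and C6. C6 carries a methoxy group. C2 carries a dioxolane ring, a saturated five-membered ring with two oxygen atoms, joined through the carbon that stands between those oxygens. The product side holds two separate molecules. One is sulfur dioxide, in which S4 is bonded to oxygen alone. The other is the diene, an open chain of four carbons in the order C9, C2, C6, C8. In that chain C9-C2 rises to a double bond and C6-C8 rises to a double bond, while C2-C6 drops to a single bond. C9 and C8 are its two methylene ends.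

Both levels are run on one set of geometries, from B3LYP-D3(BJ)/def2-SVP; electronic energies in the gas phase are used throughout; by reaction energy is meant the difference between the separate, relaxed molecules of the two sides. This step's reaction energy is 5.6 kcal/mol at B3LYP-D3(BJ)/def2-SVP and 15.7 kcal/mol at ωB97M-V/def2-TZVP: the reaction energy shifts by +10.1 kcal/mol. In this class, with 493 steps counted, the same change of level shifts the reaction energy by +8.8 kcal/mol in the median, by +7.6 kcal/mol to +10.1 kcal/mol in eight of ten; this step is among those counted and lies at the upper end of that span. On a further step of the class, add 8.8 kcal/mol to its reaction energy at B3LYP-D3(BJ)/def2-SVP to estimate the one at ωB97M-V/def2-TZVP, allowing 1.3 kcal/mol, as far as that span reaches from the median; such a margin covers the move from one level to the other and says nothing of the error left at the second. On this step: 5.6 kcal/mol plus 8.8 kcal/mol gives 14.4 kcal/mol, where ωB97M-V/def2-TZVP gives 15.7 kcal/mol, 1.3 kcal/mol away, inside the margin.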